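Start with the bonds, class. Two bonds have to be made in `[CH:3]#[N+:9][NH-:1].CC(C)(C)[CH:8]=[C:2](C)C>>CC(C)(C)[C@@H:8]1[CH:3]=[N:9][NH:1][C:2]1(C)C`: C3-C8 and N1-C2. What has to give way for them? As drawn, no bond is cut in two, so look at what changes between the atoms that stay joined. On the left, C3 carries one hydrogen and is tied to N9 by a triple bond. N9 bears the plus charge, and N1 bears the minus charge and one hydrogen. In the partner, C8 carries the tert-butyl group, C2 carries two methyl groups, and C8-C2 is the double bond. On the right, C8-C2 drops to a single bond, and C3-N9 is drawn as a double bond. The product is a ring of five atoms.

The step drawn here, read from left to right, is a 1,3-dipolar cycloaddition of a nitrile imine to an alkene.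

Now, how high is the barrier of this step? You may well ask which barrier. Which kind of energy do you quote, and on which standard state? How far apart do those numbers lie? Let us take them one at a time.

The level is ωB97M-V/def2-TZVP//B3LYP-D3(BJ)/def2-SVP in the gas phase, the energies are given in electronic energy and a barrier is counted from the separated molecules, unless something else is named. Our starting number is a barrier of 10.0 kcal/mol at ωB97M-V/def2-TZVP//B3LYP-D3(BJ)/def2-SVP in the gas phase, in electronic energy, above the separated molecules.

What does the zero-point energy do? Here you have a barrier of 11.3 kcal/mol at ωB97M-V/def2-TZVP//B3LYP-D3(BJ)/def2-SVP in the gas phase, in electronic energy with zero-point energy, above the separated molecules.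

And enthalpy? The saddle point then shows a barrier of 10.7 kcal/mol at ωB97M-V/def2-TZVP//B3LYP-D3(BJ)/def2-SVP in the gas phase, in enthalpy, above the separated molecules. At B3LYP-D3(BJ)/def2-SVP in the gas phase, enthalpy in place of electronic energy moves the barrier, counted from the separated molecules, by 0.7 kcal/mol: the two values count as about the same.

Now take the step to free energy, with every vibration still harmonic. Here you read a barrier of 23.3 kcal/mol at ωB97M-V/def2-TZVP//B3LYP-D3(BJ)/def2-SVP in the gas phase, in free energy (harmonic, 1 atm), above the separated molecules. At B3LYP-D3(BJ)/def2-SVP in the gas phase, free energy (harmonic, 1 atm) in place of electronic energy raises the barrier, counted from the separated molecules, by 13.3 kcal/mol.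

What about the soft vibrations? Grimme's treatment places each vibration's entropy between that of a harmonic oscillator and that of a free rotor, the softer the vibration the closer to the rotor, while zero-point energy and enthalpy stay harmonic. With that treatment you get a barrier of 23.6 kcal/mol at ωB97M-V/def2-TZVP//B3LYP-D3(BJ)/def2-SVP in the gas phase, in free energy (low modes after Grimme, 1 atm), above the separated molecules.

One choice remains, the standard state. Change it, and the harmonic form gives a barrier of 21.4 kcal/mol at ωB97M-V/def2-TZVP//B3LYP-D3(BJ)/def2-SVP in the gas phase, in free energy (harmonic, 1 M), above the separated molecules. The Grimme form, on that same standard state, gives a barrier of 21.7 kcal/mol at ωB97M-V/def2-TZVP//B3LYP-D3(BJ)/def2-SVP in the gas phase, in free energy (low modes after Grimme, 1 M), above the separated molecules.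

Where does the step lead? The path closes on a -52.7 kcal/mol reaction energy at B3LYP-D3(BJ)/def2-SVP in the gas phase, in electronic energy, between the minima at the two ends of the path. The same two minima show a -60.2 kcal/mol reaction energy at ωB97M-V/def2-TZVP//B3LYP-D3(BJ)/def2-SVP in the gas phase, in electronic energy, between the minima at the two ends of the path.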